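A: On seeing the structures, the forecaster thought of a ring expansion. The reactant `C[C:2]1([CH:7]=[C:1]=O)[NH:5][CH2:4]1` has a three-membered ring made of C2, N5 and C4, and C2 also bears a methyl group and the ketene arm through C7. The product `C[C:2]1=[CH:7][C:1](=O)[CH2:4][NH:5]1` is a five-membered ring.

B: Which bonds change between the two drawings?

A: C4-C2 breaks and C4-C1 forms. C1-C7 drops to a single bond, and C2-C7 rises to a double bond. The reacting atoms C4, C2, C7 and C1 make up a ring of four atoms at the saddle point.

B: How did the forecaster argue from there?

A: The forecaster reasoned that a shift of a saturated carbon over an allylic frame would by itself cost a great deal. It thought that the ketene carbon would take up electrons readily, and that nitrogen and oxygen would buffer the charges that arise. The forecaster pictured a polar transition state in which the old bond should be stretched and the new one only partly made.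

B: And the position of the transition state?

A: The forecaster expected the opening of the small ring and the conjugated product to release much energy. It reasoned that a carbon-carbon bond would have to give before new bonding could pay for it, so the transition state should be central. The forecaster concluded that the forming distance would exceed the breaking one.

B: Then the geometry. What does the saddle point look like?

A: The calculation gives lengths of 1.98 Å for C4-C2 and 2.50 Å for C4-C1 at the transition state.

B: I want bond orders as well. What is meant by them?

A: Here by bond order is meant the Wiberg bond order in the IAO basis, by charge the IAO charge, at B3LYP-D3(BJ)/def2-SVP on the data set's geometries. The calculation gives a bond order of 0.52 for C4-C2 at the transition state and a bond order of 0.17 for C4-C1.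

B: How far has each come?

A: On the share of each: C4-C2 has made 46% of its change in bond order, and C4-C1 has made 18% of its change in bond order. As a mean, on average the two forming and breaking bonds stand at 32% of their change in bond order.

B: And the frame between them?

A: The calculation gives a bond order of 1.58 for C1-C7, a bond order of 1.11 for C2-C7 and a bond order of 1.15 for N5-C2.

B: The forecaster spoke of polarity. What are the charges?

A: The calculation puts a charge of -0.33 e on C4, a charge of 0.43 e on C1 and a charge of 0.21 e on C2.

B: Now the energies. Under which convention?

A: For what comes next, the level is B3LYP-D3/TZVP in the gas phase and the energies are given in electronic energy, unless something else is named; a barrier is counted from the reactant as the data set optimised it on its own. The saddle point and the energies, at B3LYP-D3/TZVP, come from the RGD1 data set, which assigned the saddle point to this reaction with a trained classifier and reports no path followed from it at a DFT level; ours, on the data set's geometries, are the bond orders and charges, at B3LYP-D3(BJ)/def2-SVP. The data set lists this step in the opposite direction: the side told here as the reactant is the one that it lists as the product, and the barrier told here is counted from the data set's own energies of the saddle point and of that side.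

B: How high is the barrier?

A: The calculation gives a 42.1 kcal/mol barrier in electronic energy at B3LYP-D3/TZVP in the gas phase (above the reactant as the data set optimised it on its own).

B: And the two sides against each other?

A: The calculation gives a reaction energy of -42.0 kcal/mol in electronic energy at B3LYP-D3/TZVP in the gas phase (between the molecules of the two sides, each as the data set optimised it on its own). For the way back it gives an 84.2 kcal/mol reverse barrier in electronic energy at B3LYP-D3/TZVP in the gas phase (above the product as the data set optimised it on its own).

B: Then item by item. The breaking bond?

A: On C4-C2: the blind forecast of 2.05 Å for C4-C2 at the transition state came out 0.07 Å too long, which counts as a hit.

B: The forming bond?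

A: On C4-C1: the forecast of 2.30 Å for C4-C1 came out 0.20 Å too short.

B: The position?

A: On that point, the blind forecast that the transition state would be central does not hold: this is an early transition state.

B: And the barrier?

A: On the height, the blind forecast of 27.0 kcal/mol for the barrier in electronic energy at B3LYP-D3/TZVP in the gas phase (above the reactant as the data set optimised it on its own) came out 15.1 kcal/mol too low.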